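`Clc1ccc([C:5]2=[CH:6][C@H:2]3O[C@@H:4]2[CH:7]=[CH:1]3)cc1`

The two bonds at stake are C2-C6 and C4-C5, so we write the whole step on the board: `Clc1ccc([C:5]2=[CH:6][C@H:2]3O[C@@H:4]2[CH:7]=[CH:1]3)cc1>>Clc1ccc([C:5]#[CH:6])cc1.o1[cH:2][cH:1][cH:7][cH:4]1`. Both of those bonds break, and none forms. On the left we have a ring of six carbons, C1, C2, C6, C5, C4 and C7, with an oxygen bridging C2 and C4, and C5 carries the chlorophenyl ring. On the right, C2, C1, C7 and C4 stay joined through that oxygen in a five-membered ring. C5-C6 is drawn double on the left and triple on the right. C2-C1 and C7-C4 gain double-bond character, and C1-C7 drops to a single bond. As drawn, from left to right, this step is a retro-Diels-Alder loss of an alkyne from a 7-oxanorbornadiene to a furan.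

The saddle point and the minima on both sides are optimised at B3LYP-D3(BJ)/def2-SVP, and every other level we discuss here is a single point on those geometries. So we have three questions for the board. How high is the saddle point? Where do the separated products lie? How far do those two numbers differ from level to level?

What follows is electronic energy at B3LYP-D3(BJ)/def2-SVP in the gas phase wherever nothing else is named, with each barrier counted from the reactant at its lowest located minimum. The climb to the saddle point comes out as a barrier in electronic energy above the reactant at its lowest located minimum at B3LYP-D3(BJ)/def2-SVP in the gas phase that comes to 35.3 kcal/mol. Between the two sides of the board stands a 12.2 kcal/mol reaction energy in electronic energy between the separate, relaxed molecules of the two sides at B3LYP-D3(BJ)/def2-SVP in the gas phase.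

Now we go through the single points, one functional and then the other. The first keeps the basis set and gives a barrier in electronic energy above the reactant at its lowest located minimum at B3LYP/def2-SVP//B3LYP-D3(BJ)/def2-SVP in the gas phase that comes to 34.8 kcal/mol. For the two sides it gives a 4.7 kcal/mol reaction energy in electronic energy between the separate, relaxed molecules of the two sides at B3LYP/def2-SVP//B3LYP-D3(BJ)/def2-SVP in the gas phase. Set against B3LYP-D3(BJ)/def2-SVP, B3LYP/def2-SVP//B3LYP-D3(BJ)/def2-SVP moves the barrier, counted from the reactant at its lowest located minimum, by 0.5 kcal/mol, which counts as about the same, both in electronic energy in the gas phase.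

Next we change the basis set, and the climb reads as a barrier in electronic energy above the reactant at its lowest located minimum at B3LYP-D3(BJ)/def2-TZVP//B3LYP-D3(BJ)/def2-SVP in the gas phase that comes to 33.6 kcal/mol. The two sides stand at a 7.5 kcal/mol reaction energy in electronic energy between the separate, relaxed molecules of the two sides at B3LYP-D3(BJ)/def2-TZVP//B3LYP-D3(BJ)/def2-SVP in the gas phase. Set against B3LYP-D3(BJ)/def2-SVP, B3LYP-D3(BJ)/def2-TZVP//B3LYP-D3(BJ)/def2-SVP lowers the barrier, counted from the reactant at its lowest located minimum, by 1.6 kcal/mol, both in electronic energy in the gas phase.

Now we change the functional, and we have two basis sets to take in turn. With the first of them we write down a barrier in electronic energy above the reactant at its lowest located minimum at M06-2X/6-311+G(d,p)//B3LYP-D3(BJ)/def2-SVP in the gas phase that comes to 38.1 kcal/mol. Beside it goes an 11.5 kcal/mol reaction energy in electronic energy between the separate, relaxed molecules of the two sides at M06-2X/6-311+G(d,p)//B3LYP-D3(BJ)/def2-SVP in the gas phase. Set against B3LYP-D3(BJ)/def2-SVP, M06-2X/6-311+G(d,p)//B3LYP-D3(BJ)/def2-SVP raises the barrier, counted from the reactant at its lowest located minimum, by 2.8 kcal/mol, both in electronic energy in the gas phase.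

With the second basis set we write down a barrier in electronic energy above the reactant at its lowest located minimum at M06-2X/def2-TZVP//B3LYP-D3(BJ)/def2-SVP in the gas phase that comes to 37.8 kcal/mol. Beside that goes a 9.5 kcal/mol reaction energy in electronic energy between the separate, relaxed molecules of the two sides at M06-2X/def2-TZVP//B3LYP-D3(BJ)/def2-SVP in the gas phase. Set against B3LYP-D3(BJ)/def2-SVP, M06-2X/def2-TZVP//B3LYP-D3(BJ)/def2-SVP raises the barrier, counted from the reactant at its lowest located minimum, by 2.5 kcal/mol, both in electronic energy in the gas phase.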